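Which bonds have to be made and broken, atom label by atom label, in `Br[C:1]#[N+:3][O-:8].C[C:5](c1ncco1)=[O:9]>>C[C@@:5]1(c2ncco2)[O:8][N:3]=[C:1](Br)[O:9]1`?

As drawn, from left to right, this step is a 1,3-dipolar cycloaddition of a nitrile oxide to a carbonyl group.

What does the nitrile oxide bring to the step? It is a chain of C1, N3 and O8, with a bromine atom on C1. C1 is joined to N3 by a triple bond, and N3 carries O8. As drawn, N3 has a formal positive charge and O8 a formal negative charge. Bromine is the one substituent on the chain.

What does the other molecule bring? It is a ketone. Its carbonyl carbon C5 is joined to O9 by a double bond and carries two groups: a methyl group and an oxazole ring. The ring is five-membered and is attached to C5 through the carbon that lies between its oxygen and its nitrogen. Neither the methyl group nor the oxazole ring has a bond among those that change.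

Which bonds are made? Two bonds form. C1-O9 joins the carbon end of the nitrile oxide to the carbonyl oxygen. O8-C5 joins the oxygen end of the nitrile oxide to the carbonyl carbon.

Which bonds give up order to make room for them? Outright, none breaks, and every atom of both molecules stands in the product. C1-N3 drops from a triple to a double bond. O9-C5 drops to a single bond. O8-N3 is drawn as a single bond on both sides of the arrow, and the drawn product has formal charges on neither N3 nor O8.

What is new in the product? It holds a new five-membered ring of C5, O8, N3, C1 and O9. C1 now bears the bromine atom, O9 and a double bond to N3. C5 now bears the methyl group, the oxazole ring, O8 and O9, four different substituents, and is drawn with one configuration.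

Counted from the separated molecules; in this class two molecules meet at the saddle point; all at B3LYP-D3(BJ)/def2-SVP, geometries and harmonic frequencies too, as ideal gases at 298.15 K and 1 atm each. Added here are the changes in zero-point energy and thermal enthalpy and the entropy term, which is minus the temperature times the change in entropy. The barrier goes from 8.9 kcal/mol in electronic energy to 21.8 kcal/mol in free energy: by +12.9 kcal/mol. The entropy term alone comes to +13.2 kcal/mol: at the saddle point two molecules move as one unit, and free motion has turned into vibration. 47 reactions counted for the class: a median correction of +13.7 kcal/mol, four in five between +12.7 kcal/mol and +14.8 kcal/mol; here it lies inside that range. Among these reactions a correction of +13.7 kcal/mol brought the electronic barrier to the one in free energy, within a margin of 1.1 kcal/mol, in at least four cases in five. Here: 22.6 kcal/mol by the sum, 21.8 kcal/mol by the calculation: 0.8 kcal/mol apart, inside the margin.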